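In `CN(C)C(=O)c1cc[n:5]cc1` the ring has six atoms and N5 is its only nitrogen. N5 carries no substituent; each of its two ring neighbours is a carbon bearing one hydrogen. On the ring carbon across from N5 sits the dimethylamide group, attached through its carbonyl carbon. In `CO[CH2:3][Br:7]`, C3 is a methylene carbon with two neighbours of note: the oxygen of a methoxy group and Br7. So one carbon holds both the oxygen and the halogen.

The reaction as drawn is `CN(C)C(=O)c1cc[n:5]cc1.CO[CH2:3][Br:7]>>CO[CH2:3][n+:5]1ccc(C(=O)N(C)C)cc1.[Br-:7]`. On the right-hand side C3 is bonded to N5 and still carries the methoxy group, N5 bears a formal positive charge, and Br7 stands alone as bromide with a formal negative charge. Two neutral molecules thus give a pair of ions. N5-C3 forms and C3-Br7 breaks; the dimethylamide group and the ring atoms keep their connections. The step drawn here, read from left to right, is a Menshutkin-type alkylation of an azine at nitrogen by an alkyl halide.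

What the drawing leaves open is the height of the barrier, the place of the transition state on the path, and the order in which the two bonds change. What follows is electronic energy at B3LYP-D3(BJ)/ma-def2-SVP (with p functions on hydrogen) in a conductor-like polarizable continuum model of acetonitrile wherever nothing else is named, with each barrier counted from the complex of the two partners; the geometries were optimised in that medium too. By bond order is meant the Wiberg bond order in the IAO basis, by charge the IAO charge. The path has a single stage.

The atoms to look at are N5, C3 and Br7, along the new bond N5-C3 and the breaking bond C3-Br7. 25% into the stretch of the path in which the bonds change, the electronic energy at B3LYP-D3(BJ)/ma-def2-SVP (with p functions on hydrogen) in a conductor-like polarizable continuum model of acetonitrile stands at 3.9 kcal/mol above the complex of the two partners; N5-C3 is 2.59 Å long (bond order 0.09), C3-Br7 is 2.45 Å long (0.50). Where does the transition state lie? The transition state comes at 35% of the stretch of the path in which the bonds change. How far have the two bonds come there, taken over both? The two forming and breaking bonds have made 35% of their change in bond order at the transition state, on average: by that measure (under 40% early, over 60% late) it is early; where it lies on the way, in per cent of the stretch, is another measure. How high is the barrier? The calculation finds a barrier in electronic energy above the complex of the two partners at B3LYP-D3(BJ)/ma-def2-SVP (with p functions on hydrogen) in a conductor-like polarizable continuum model of acetonitrile that comes to 4.2 kcal/mol. Beside it stands a barrier in electronic energy above the complex of the two partners at ωB97M-V/def2-TZVP//B3LYP-D3(BJ)/ma-def2-SVP (with p functions on hydrogen) in a conductor-like polarizable continuum model of acetonitrile that comes to 7.5 kcal/mol.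

Do N5-C3 and C3-Br7 change together, or one after the other? Along the path N5-C3 lags behind C3-Br7. And at which point of the stretch is each of them half changed? C3-Br7 is half changed at 32% of the stretch of the path in which the bonds change, and N5-C3 is half changed at 67% of that stretch.

Beyond the transition state, the same three atoms N5, C3 and Br7 are the ones to look at. 99% into the stretch of the path in which the bonds change, the electronic energy at B3LYP-D3(BJ)/ma-def2-SVP (with p functions on hydrogen) in a conductor-like polarizable continuum model of acetonitrile stands at 13.7 kcal/mol below the complex of the two partners; N5-C3 is 1.62 Å long (bond order 0.80), C3-Br7 is 3.34 Å long (0.02). The point at 99% of that stretch is not the path's end: its energy stands 8.4 kcal/mol above the minimum at the product end of the path. The step as drawn has a reaction energy in electronic energy between the minima at the two ends of the path at B3LYP-D3(BJ)/ma-def2-SVP (with p functions on hydrogen) in a conductor-like polarizable continuum model of acetonitrile that comes to -22.1 kcal/mol.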